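`O=[c:3]1[o:5][n:2][c:9](-[c:6]2ccccc2-c2ccncc2)[o:4]1`

C6-N2 is the new bond to be made; C6-C9, N2-O5 and C3-O4 are the bonds to break. The reaction as drawn is `O=[c:3]1[o:5][n:2][c:9](-[c:6]2ccccc2-c2ccncc2)[o:4]1>>O=[C:3]=[O:5].c1cc[c:6]([N:2]=[C:9]=[O:4])c(-c2ccncc2)c1`. The step drawn here, read from left to right, is a loss of carbon dioxide from a dioxazolone to an isocyanate (the Lossen type).

What is the molecule on the left? Its core is a five-membered ring of two carbons, two oxygens and one nitrogen. Going round, C3 is bonded to O5, O5 to N2, N2 to C9, C9 to O4 and O4 back to C3. A carbonyl oxygen stands on C3 outside the ring, and C9 carries C6 of a benzene ring.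

What stands on the right? There are two separate molecules. One is carbon dioxide, `O=[C:3]=[O:5]`, with C3 at its centre and O5 as one of its two oxygens. The other is the isocyanate `[O:4]=[C:9]=[N:2][c:6]1ccccc1-c1ccncc1`, whose chain runs from the benzene ring through N2 and C9 to O4.

How do these changes divide the atoms? C6 passes from C9 to N2. The ring parts into a fragment with C3 and O5 and a fragment with N2, C9 and O4. C9-O4 rises to a double bond, and O5-C3 rises to a double bond.

What sits at the reacting atoms? None of C3, C9, N2, O4 and O5 bears a hydrogen. C6 is a carbon of the benzene ring, and the ring carbon beside it bears a pyridine ring, joined through the carbon opposite that ring's nitrogen.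

Electronic energies in the gas phase are used throughout; a reaction energy is the difference between the separate, relaxed molecules of the two sides; the geometries come from B3LYP-D3(BJ)/def2-SVP and stay the same at both levels. This step's reaction energy is -42.9 kcal/mol at M06-2X/def2-TZVP and -40.7 kcal/mol at ωB97M-V/def2-TZVP, a shift of +2.2 kcal/mol. Among the 256 steps counted for this class, the same change of level shifts the reaction energy by +1.6 kcal/mol in the median, by +1.4 kcal/mol to +1.9 kcal/mol in eight of ten; this step, one of those counted, lies over that span. On a further step of the class, its reaction energy at M06-2X/def2-TZVP plus 1.6 kcal/mol stands for the one at ωB97M-V/def2-TZVP, give or take 0.3 kcal/mol (how far that span reaches from its median); such a margin covers the move from one level to the other and says nothing of the error left at the second. On this step: -42.9 kcal/mol plus 1.6 kcal/mol gives -41.3 kcal/mol; at ωB97M-V/def2-TZVP the calculation gives -40.7 kcal/mol; the difference, 0.6 kcal/mol, is outside the margin.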